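`C[N:7]=[N+:3]=[N-:8].CS(=O)(=O)[C:1](C)=[CH2:6]>>CS(=O)(=O)[C@:1]1(C)[N:8]=[N:3][N:7](C)[CH2:6]1`

`CC[N:7]=[N+:3]=[N-:8].CS(=O)(=O)[C:1](C)=[CH2:6]>>CC[N:7]1[N:3]=[N:8][C@:1](C)(S(C)(=O)=O)[CH2:6]1`

As drawn, from left to right, either reaction is a 1,3-dipolar cycloaddition of an azide to an alkene.

The methyl member and the ethyl member share one alkene and one chain of three azide nitrogens. The alkene carries a methyl group and a methanesulfonyl group on C1, and its other carbon, C6, is an unsubstituted methylene end. The sulfur of the methanesulfonyl group bears two oxygens and a methyl group of its own. The azide chain runs N7, N3, N8: N3 bears the formal positive charge, N8 the formal negative charge, and N7 carries the alkyl substituent. In both reactions two bonds form, N7-C6 and N8-C1, and no bond breaks as drawn. N7-N3 drops to a single bond, and C6-C1 drops to a single bond. The one group that differs is the substituent on N7: a methyl group in the methyl member, an ethyl group in the ethyl member. It stands directly on a reacting atom, one that gains a bond. Each product is a five-membered ring of N7, N3, N8, C1 and C6, with a double bond between N3 and N8 and no formal charge. In that ring the alkyl substituent stays on N7, and C1 bears the methyl group and the methanesulfonyl group.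

Each structure is the one optimised at B3LYP-D3(BJ)/def2-SVP, whatever the level of its energy; the kind of energy and the medium stay the same throughout: electronic energy, in the gas phase; which barrier is the lower is said only for gaps over 1.0 kcal/mol; either member's barrier starts from the separated molecules.

At B3LYP/def2-SVP the calculation gives 18.0 kcal/mol for the methyl member and 17.1 kcal/mol for the ethyl member; the gap, 0.9 kcal/mol, is too close to call.

The methyl member's barrier stands at 9.8 kcal/mol and the ethyl member's at 8.1 kcal/mol at B3LYP-D3(BJ)/def2-SVP: the ethyl member has the lower barrier, by 1.7 kcal/mol.

With the change of level the methyl member's barrier moves by -8.2 kcal/mol and the ethyl member's by -9.0 kcal/mol; the ethyl member's barrier less the methyl member's makes a gap of -0.9 kcal/mol before the change and of -1.7 kcal/mol after, a move of 0.8 kcal/mol.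

Taking the counted pairs of the class together, 648 pairs of 640 reactions, a single barrier moves by a median of 7.5 kcal/mol, the gap of a pair by a median of 0.6 kcal/mol, signs left aside; eight of ten gaps stay within 1.2 kcal/mol; among the 355 pairs with a called gap at B3LYP/def2-SVP the order is the same at B3LYP-D3(BJ)/def2-SVP for 294, the other way round for 1 and too close to call for 60; the count takes in this pair too.

Where a further pair of the class comes in, the gap at B3LYP-D3(BJ)/def2-SVP is estimated as the gap at B3LYP/def2-SVP, plus or minus 1.2 kcal/mol in eight cases of ten; against a gap's 0.6 kcal/mol, a barrier's own median move is 7.5 kcal/mol: twice as much or more; these numbers are on the change of level alone, not on how true either level is.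

For this pair the gap's move is 0.8 kcal/mol: within the 1.2 kcal/mol that covers eight cases of ten; too close to call at B3LYP/def2-SVP, the pair's order is called at B3LYP-D3(BJ)/def2-SVP: the ethyl member has the lower barrier.

How often such an estimate holds was counted on some computed cases of the class; for further cases it may hold less often.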